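Look at what sits on the two molecules before you think about any energy. `N#CC[N:3]=[N+:5]=[N-:8]` is an azide, a chain of three nitrogens, N3, N5 and N8. N3 carries a cyanomethyl group, and the far end, N8, carries no substituent at all. `CCO[CH:1]=[C:7](C)C` has one carbon-carbon double bond, C1 to C7. C1 carries an ethoxy group and one hydrogen, while C7 carries two methyl groups.

What can these two partners do? Each end of the nitrogen chain must bond to one end of the double bond, and there are two ways of pairing them. On the methyl-bearing carbon at terminal nitrogen path, drawn as `N#CC[N:3]=[N+:5]=[N-:8].CCO[CH:1]=[C:7](C)C>>CCO[C@@H:1]1[N:3](CC#N)[N:5]=[N:8][C:7]1(C)C`, N3-C1 and N8-C7 form, and the product is `CCO[C@@H:1]1[N:3](CC#N)[N:5]=[N:8][C:7]1(C)C`. There N3, with its cyanomethyl group, is bonded to C1, the carbon with the ethoxy group. On the methyl-bearing carbon at substituted nitrogen path, drawn as `N#CC[N:3]=[N+:5]=[N-:8].CCO[CH:1]=[C:7](C)C>>CCO[C@H:1]1[N:8]=[N:5][N:3](CC#N)[C:7]1(C)C`, N3-C7 and N8-C1 form, and the product is `CCO[C@H:1]1[N:8]=[N:5][N:3](CC#N)[C:7]1(C)C`. There N3 is bonded to C7, the carbon with the two methyl groups. Either way the new ring has five atoms: C1, C7, N3, N5 and N8. Either way C1-C7 drops to a single bond, and N3-N5 drops to a single bond as well.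

What would you guess from the structures alone? The forecaster reasoned that the cyano group would lower the empty orbital of the azide and that the ethoxy group would raise the filled orbital of the alkene. It reasoned that the large coefficients of those two orbitals would sit on N8 and C7, so these two atoms should pair up. The forecaster argued that polarity would pair the nucleophilic C7 with the electrophilic N8. The forecaster judged that the ethoxy oxygen would stabilise the cationic character left on C1. The forecaster thought that C7 with its two methyl groups should pair with the bare N8, and that N3 with its substituent should pair with C1. The forecaster expected that the methyl-bearing carbon at terminal nitrogen path would have the lower barrier, and that the two transition states would stand clearly apart.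

Unless the sentence names something else, read every energy as electronic energy at ωB97M-V/def2-TZVP on geometries from B3LYP-D3(BJ)/def2-SVP in the gas phase and every barrier as measured from the separated molecules. The blind forecast that the methyl-bearing carbon at terminal nitrogen path would have the lower barrier holds: the barrier in electronic energy above the separated molecules at ωB97M-V/def2-TZVP//B3LYP-D3(BJ)/def2-SVP in the gas phase on the methyl-bearing carbon at substituted nitrogen path, 20.6 kcal/mol, is higher than that on the methyl-bearing carbon at terminal nitrogen path, 15.9 kcal/mol. As for the size of the separation, the blind forecast of 4.0 kcal/mol for the gap by which the methyl-bearing carbon at terminal nitrogen path would lie below the other, both barriers taken in electronic energy above the separated molecules at ωB97M-V/def2-TZVP//B3LYP-D3(BJ)/def2-SVP in the gas phase, came out 0.7 kcal/mol too small, which counts as a hit.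

Now walk each path to its transition state. How far have the bonds come there? The bond orders are of Wiberg's kind, in the IAO basis, at B3LYP-D3(BJ)/def2-SVP. The transition state is early in both paths.

Start with the pair N3-C1 and N8-C7. N3-C1 stands at 22% of its change in bond order at the transition state of the methyl-bearing carbon at terminal nitrogen path, and N8-C7 stands at 45% of its change in bond order. N8-C7 is further along than N3-C1 at the transition state of the methyl-bearing carbon at terminal nitrogen path.

Now take the other pair, N3-C7 and N8-C1. N3-C7 stands at 29% of its change in bond order at the transition state of the methyl-bearing carbon at substituted nitrogen path, and N8-C1 stands at 36% of its change in bond order.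

Put the two transition states on one scale, and what do you get? The barrier in electronic energy above the separated molecules at ωB97M-V/def2-TZVP//B3LYP-D3(BJ)/def2-SVP in the gas phase of the methyl-bearing carbon at substituted nitrogen path lies 4.7 kcal/mol above that of the methyl-bearing carbon at terminal nitrogen path. The methyl-bearing carbon at terminal nitrogen path is favoured over the methyl-bearing carbon at substituted nitrogen path, of the paths computed.

How do the two transition states compare, side by side? Begin with the mean progress of the forming bonds. The mean share of their change in bond order that the two forming bonds have made at the transition state of the methyl-bearing carbon at terminal nitrogen path, 34%, and that at the transition state of the methyl-bearing carbon at substituted nitrogen path, 33%, are about the same. Next comes the balance within each pair, and the measure for that is the synchronicity. The synchronicity at the transition state of the methyl-bearing carbon at terminal nitrogen path, 0.65, is smaller than that at the transition state of the methyl-bearing carbon at substituted nitrogen path, 0.90.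

And what about the two products, each counted against the same starting molecules? The reaction energy in electronic energy between the separate, relaxed molecules of the two sides at ωB97M-V/def2-TZVP//B3LYP-D3(BJ)/def2-SVP in the gas phase on the methyl-bearing carbon at substituted nitrogen path, -35.1 kcal/mol, is higher than that on the methyl-bearing carbon at terminal nitrogen path, -37.9 kcal/mol.

One more pair of barriers remains for you to set beside the gap. The barrier in electronic energy above the separated molecules at B3LYP-D3(BJ)/def2-SVP in the gas phase on the methyl-bearing carbon at terminal nitrogen path, 9.1 kcal/mol, is lower than that on the methyl-bearing carbon at substituted nitrogen path, 13.2 kcal/mol.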